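The forecaster thought at once of a four-centre exchange. I want to retrace that thought, so I lay out the structures for myself. The reactants are `C[C:7](=O)[NH2:2]` and `[O:8]=[NH:9]`. The product is `C[C:7](=O)[O:8][NH:9][NH2:2]`. I read off the changes. N9-N2 forms. C7-O8 forms. C7-N2 breaks. The four labelled atoms make a ring of four at the saddle point. That much is plain from the drawings.

Now the forecaster's reasoning. The forecaster argued that orbital overlap around a ring this small would be poor. It reasoned that the lone pair on N2 would have to be pulled back from the carbonyl group to make the new nitrogen-nitrogen bond. The forecaster concluded that both costs should push the barrier up. The forecaster held that the product would give up the amide's stabilisation for two weak single bonds, and it expected the product to lie above the reactants. The forecaster inferred that the transition state should then look like the product. It expected the old amide bond to be stretched a long distance there. It expected N9-N2 to be close to its final length.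

I turn to the saddle point itself. Geometry comes before anything else. The calculation gives 1.62 Å for N9-N2 and 2.10 Å for C7-O8 and 1.61 Å for C7-N2 at the transition state. I note the three lengths and move on.

How far has each bond come? I need a definition here: by bond order is meant the Wiberg bond order in the IAO basis, by charge the IAO charge, at B3LYP-D3(BJ)/def2-SVP on the data set's geometries. For the nitrogen-nitrogen contact the calculation gives a bond order of 0.78 for N9-N2 at the transition state, and for the old amide bond a bond order of 0.74 for C7-N2. For the carbon-oxygen contact it gives a bond order of 0.26 for C7-O8. I also check the nitroso bond, where the calculation gives a bond order of 1.21 for N9-O8. In shares of change: N9-N2 stands at 71% of its change in bond order, and C7-N2 stands at 37% of its change in bond order. For the third bond, C7-O8 stands at 23% of its change in bond order. On the two forming bonds: N9-N2 is further along than C7-O8 at the transition state. On the average over the ring: on average the three forming and breaking bonds stand at 44% of their change in bond order at the transition state. The calculation also gives a synchronicity of 0.69 at the transition state.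

Where does the charge sit? The calculation puts -0.55 e on O8 at the transition state and 0.47 e on C7. I leave the charges there.

Now I need energies, and a convention for them: unless something else is named, an energy here is an electronic energy at B3LYP-D3/TZVP in the gas phase, and a barrier is counted from the separate reactants, each as the data set optimised it on its own. The energies are the RGD1 data set's own, at B3LYP-D3/TZVP; the set assigned the saddle point to this reaction with a trained classifier and reports no path followed from it at a DFT level; bond orders and charges are ours, at B3LYP-D3(BJ)/def2-SVP on the data set's geometries. With that fixed I ask how high the saddle point stands. The calculation gives a 42.4 kcal/mol barrier in electronic energy at B3LYP-D3/TZVP in the gas phase (above the separate reactants, each as the data set optimised it on its own). Next I ask where the product lies. The calculation gives a reaction energy of -13.0 kcal/mol in electronic energy at B3LYP-D3/TZVP in the gas phase (between the molecules of the two sides, each as the data set optimised it on its own). At this level the calculation does not bear out the forecaster's guess that the product would lie above the reactants. For the way back it gives a reverse barrier of 55.4 kcal/mol in electronic energy at B3LYP-D3/TZVP in the gas phase (above the product as the data set optimised it on its own).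

I go through the guesses one at a time. On the height of the saddle point: the blind forecast of 48.0 kcal/mol for the barrier in electronic energy at B3LYP-D3/TZVP in the gas phase (above the separate reactants, each as the data set optimised it on its own) came out 5.6 kcal/mol too high. On the forming nitrogen-nitrogen bond: the blind forecast of 1.65 Å for N9-N2 at the transition state came out 0.03 Å too long, which counts as a hit. On the breaking amide bond: the forecast of 1.95 Å for C7-N2 came out 0.34 Å too long. On the look of the saddle point: the blind forecast that the transition state would be late does not hold: this is a central transition state.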